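`c1ccc([N+:4](=[CH2:2])[O-:9])cc1.CS[C:8]#[CH:1]>>CS[C:8]1=[CH:1][O:9][N:4](c2ccccc2)[CH2:2]1`

`c1ccc([N+:4](=[CH2:2])[O-:9])cc1.CC[C:8]#[CH:1]>>CC[C:8]1=[CH:1][O:9][N:4](c2ccccc2)[CH2:2]1`

Each of the two reactions drawn here, read from left to right, is a 1,3-dipolar cycloaddition of a nitrone to an alkyne.

The nitrone partner is the same in both reactions: C2 is a methylene carbon joined by a double bond to N4, and N4 also carries a phenyl ring and the oxygen O9, with a formal positive charge on N4 and a formal negative charge on O9. The second partner in each reaction is a terminal alkyne whose triple bond C8-C1 has a hydrogen on C1. In the methylthio member and the ethyl member alike, two bonds form: C2-C8 and O9-C1. C2-N4 drops to a single bond, C8-C1 becomes a double bond, and no bond is drawn as breaking. The one group that is changed stands on C8, an atom of the new bond C2-C8: the methylthio member has a sulfur atom on C8 that carries a methyl group, and the ethyl member has a two-carbon chain there. Each product is a neutral five-membered ring of C2, N4, O9, C1 and C8, with the double bond between C8 and C1, the phenyl ring on N4, and the methylene carbon C2 lying between N4 and C8.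

For either member a barrier is the height above the separated molecules; no structure is optimised anew for either level: the geometries are those of B3LYP-D3(BJ)/def2-SVP; gaps of 1.0 kcal/mol or less are left uncalled; the barriers are given in electronic energy, in the gas phase.

The barriers at B3LYP/def2-SVP are 9.7 kcal/mol for the methylthio member and 13.1 kcal/mol for the ethyl member: the methylthio member has the lower barrier, by 3.4 kcal/mol.

The methylthio member's barrier stands at 3.1 kcal/mol and the ethyl member's at 6.9 kcal/mol at B3LYP-D3(BJ)/def2-SVP; between the two lies a gap of 3.8 kcal/mol, the methylthio member being the lower.

The barriers move by -6.6 kcal/mol for the methylthio member and by -6.2 kcal/mol for the ethyl member between B3LYP/def2-SVP and B3LYP-D3(BJ)/def2-SVP; the ethyl member's barrier less the methylthio member's makes a gap of +3.4 kcal/mol before the change and of +3.8 kcal/mol after, a move of 0.4 kcal/mol.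

Over 334 counted pairs, made of 339 reactions of this class, a gap moves by 0.6 kcal/mol in the median where a barrier moves by 7.4 kcal/mol (sizes alone), and by 1.1 kcal/mol or less in eight pairs of ten; counted over the 221 pairs whose gap is called at B3LYP/def2-SVP: the same order at B3LYP-D3(BJ)/def2-SVP in 190, the other order in 2, too close to call in 29; this pair is one of those counted.

Should a further pair of this class come up, the estimate of the gap at B3LYP-D3(BJ)/def2-SVP is the gap at B3LYP/def2-SVP, to within 1.1 kcal/mol in eight cases of ten; against a gap's 0.6 kcal/mol, a barrier's own median move is 7.4 kcal/mol: twice as much or more; the 1.1 kcal/mol comes from the spread of the gaps' moves and says nothing of the error of either level.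

For this pair the gap's move is 0.4 kcal/mol: within the 1.1 kcal/mol that covers eight cases of ten; the methylthio member has the lower barrier at B3LYP/def2-SVP and at B3LYP-D3(BJ)/def2-SVP alike: the order holds.

How often such an estimate holds was counted on some computed cases of the class; for further cases it may hold less often.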